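Notes to self on this one, starting at the reactant end of the path, where the ring is closed: `CC(C)C[n:8]1[n:2][c:4](-c2ccccc2)[o:9][c:5]1=O`. The ring has five atoms. Going round it: N8, N2, C4, O9, C5, and back to N8. N8 carries the isobutyl group and is bonded to N2 and C5. N2 has no substituent and is joined to C4 by the ring's double bond. C4 carries the phenyl ring, and O9 links C4 to C5. C5 is the carbonyl carbon, so its neighbours are N8, O9 and the carbonyl oxygen.

The whole step as drawn: `CC(C)C[n:8]1[n:2][c:4](-c2ccccc2)[o:9][c:5]1=O>>CC(C)C[N-:8][N+:2]#[C:4]c1ccccc1.O=[C:5]=[O:9]`. As drawn, from left to right, this step is a loss of carbon dioxide from a 1,3,4-oxadiazol-2(3H)-one to a nitrile imine.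

Comparing the two sides, C4-O9 breaks and N8-C5 breaks. That cuts the ring at two places, so it falls into two fragments. One holds C5, O9 and the carbonyl oxygen, and that is `O=[C:5]=[O:9]`. C5-O9 rises to a double bond. The other holds N8, N2 and C4, and that is `CC(C)C[N-:8][N+:2]#[C:4]c1ccccc1`: an open chain, with the isobutyl group on N8, the phenyl ring on C4, a formal negative charge on N8 and a formal positive charge on N2. C4-N2 rises to a triple bond in that drawing.

Conventions for everything from here on. The level is B3LYP-D3(BJ)/def2-SVP in the gas phase and the energies are given in electronic energy, unless something else is named; a barrier is counted from the minimum at the reactant end of the path. Bond orders are Wiberg bond orders in the IAO basis and charges are IAO charges.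

The two bonds to read along the path are C4-O9 and N8-C5, each by its length and its bond order. Take them at this point: at 50% of the stretch of the path in which the bonds change the electronic energy at B3LYP-D3(BJ)/def2-SVP in the gas phase is 53.9 kcal/mol above the minimum at the reactant end of the path, with C4-O9 at 2.43 Å (bond order 0.14), N8-C5 at 1.63 Å (0.67).

Where does the transition state lie? The transition state lies at 54% of the stretch of the path in which the bonds change, and judged by how far the bond changes have come, the transition state is late.

How high is it? The calculation finds a 54.0 kcal/mol barrier in electronic energy above the minimum at the reactant end of the path at B3LYP-D3(BJ)/def2-SVP in the gas phase. Beside that stands a 60.1 kcal/mol barrier in electronic energy above the minimum at the reactant end of the path at ωB97M-V/def2-TZVP//B3LYP-D3(BJ)/def2-SVP in the gas phase.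

Do C4-O9 and N8-C5 change together or one after the other? Along the path C4-O9 changes before N8-C5. In numbers, C4-O9 is half changed at 27% of the stretch of the path in which the bonds change, and N8-C5 is half changed at 58% of that stretch.

Now N8-C5 once more, alongside C4-O9: at 74% of the stretch of the path in which the bonds change the electronic energy at B3LYP-D3(BJ)/def2-SVP in the gas phase is 52.4 kcal/mol above the minimum at the reactant end of the path, with C4-O9 at 2.75 Å (bond order 0.03), N8-C5 at 1.87 Å (0.39). At 74% of that stretch the path is not yet at its end: the energy there lies 9.8 kcal/mol above the minimum at the product end of the path. The calculation gives a reaction energy in electronic energy between the minima at the two ends of the path at B3LYP-D3(BJ)/def2-SVP in the gas phase that comes to 42.6 kcal/mol.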